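The problem as it is set. Given `CC[C:5](=O)[NH:9][CH3:6]>>CC[CH:5]=O.[NH:9]=[CH2:6]`, how high is the barrier, and how do C5-N9 and C6-H6 compare in how far along they are at the transition state? The convention: unless something else is named, an energy here is an electronic energy with zero-point energy at B97-D3/def2-mSVP in the gas phase, and a barrier is counted from the reactant as the data set optimised it. The energies at B97-D3/def2-mSVP are those of the data set of Grambow, Pattanaik and Green; the set checked that the motion of the imaginary mode fits the bonds that change and reports no path followed down from the saddle point; bond orders, charges and any energy named at B3LYP-D3(BJ)/def2-SVP are ours, on the data set's geometries.

I read the structures. The reactant `CC[C:5](=O)[NH:9][CH3:6]` is a secondary amide. C5 is the carbonyl carbon and carries an ethyl group. N9 sits between C5 and the methyl carbon C6. H6 is one of the hydrogens on C6. The products are `CCC=O` and `C=N`.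

Which bonds change? C6-H6 breaks. C5-H6 forms. C5-N9 breaks. In the drawings N9-C6 rises to a double bond. That is the whole list.

What kind of transition state? The reacting atoms are C5, N9, C6 and H6. They close a ring of four atoms. I commit to that picture and go on.

How high? The forecaster reasoned that the amide bond draws extra strength from the nitrogen lone pair spreading into the carbonyl group, and that breaking it gives this up. It mistook the methyl carbon for an unactivated source of hydrogen, though the C-H bonds there are α to nitrogen and so somewhat activated. It argued that a ring of four atoms would bend the angles at both carbons badly. The forecaster judged that the new imine double bond would give some energy back, but expected that this would fall short of what is given up. The ethyl group should hardly count, it thought. A high barrier was therefore expected.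

For this case the calculation gives a barrier of 81.7 kcal/mol in electronic energy with zero-point energy at B97-D3/def2-mSVP in the gas phase (above the reactant as the data set optimised it). On the height: the blind forecast of 78.0 kcal/mol for the barrier in electronic energy with zero-point energy at B97-D3/def2-mSVP in the gas phase (above the reactant as the data set optimised it) came out 3.7 kcal/mol too low. The two sides differ by a reaction energy of 32.9 kcal/mol in electronic energy with zero-point energy at B97-D3/def2-mSVP in the gas phase (between the two sides as the data set optimised them). For the way back the calculation gives a reverse barrier of 48.8 kcal/mol in electronic energy with zero-point energy at B97-D3/def2-mSVP in the gas phase (above the products as the data set optimised them together, as one complex).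

Now the geometry of the ring. The forecaster reasoned that the hydrogen must arrive at the carbonyl carbon while nitrogen is still partly held, so the amide bond should be stretched a good deal yet not gone. It pictured the hydrogen roughly in the middle between the two carbons, with its old bond to the methyl carbon expected to be clearly stretched.

I need reference lengths. The calculation gives C5-N9 measuring 1.37 Å in the reactant as the data set optimised it and C6-H6 measuring 1.10 Å. The saddle point shows C5-H6 at 1.39 Å and C6-H6 at 1.46 Å and C5-N9 at 1.92 Å at the transition state. On the amide bond: the forecast of 1.95 Å for C5-N9 came out 0.03 Å too long, which counts as a hit. On the old bond to hydrogen: the forecast of 1.35 Å for C6-H6 came out 0.11 Å too short, which counts as a hit.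

How far has each bond come? Lengths of different bonds do not answer that for me. I turn to bond orders. A word on what they are: the charges are IAO charges and the bond orders are of Wiberg's kind, in the IAO basis, at B3LYP-D3(BJ)/def2-SVP on the data set's geometries. The calculation gives a C5-N9 bond order of 0.48 at the transition state and a C6-H6 bond order of 0.39. Set against each bond's own change between the two sides: C5-N9 stands at 62% of its change in bond order, and C6-H6 stands at 60% of its change in bond order. On the comparison that was asked for: at the transition state, C5-N9 and C6-H6 are about equally far along. The bond between nitrogen and the methyl carbon shows an N9-C6 bond order of 1.32 at the transition state.

Answer: a barrier of 81.7 kcal/mol in electronic energy with zero-point energy at B97-D3/def2-mSVP in the gas phase (above the reactant as the data set optimised it); C5-N9 and C6-H6 equally far along at the transition state.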